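Notes on one step, for later. The forecaster could see the structures, the bonds that change, the level, the medium and what was asked. It could see no number from the calculation: no barrier, no distance, no bond order.

The step as drawn: `C[C@:9]1([CH:7]=O)[CH:6]=[CH:2][CH:3]=[C:1]1C(=O)C(F)(F)F>>C[C:9]1=[C:1](C(=O)C(F)(F)F)[CH:3]=[CH:2][C@@H:6]1[CH:7]=O`.

Reading the left side first. The ring is a five-membered carbon ring. C9 is the saturated ring carbon, and it carries a methyl group and the formyl group, whose carbon is C7. C6 and C1 are the ring neighbours of C9, and C1 carries the trifluoroacetyl group. The ring double bonds are drawn at C6-C2 and C3-C1. On the right side, C7 is bonded to C6, which keeps its hydrogen, and C9 keeps only its methyl group. The ring double bonds are now drawn at C9-C1 and C2-C3. So C7-C9 breaks and C7-C6 forms, while the trifluoroacetyl group stays on C1.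

As drawn, from left to right, this step is a [1,5]-sigmatropic shift of an acyl group around a cyclopentadiene ring.

The forecaster reasoned that the formyl carbon should move readily because its carbon-oxygen pi bond could accept electron density from the diene. It expected a barrier below that of an alkyl or hydrogen shift in the same ring. The forecaster reasoned that the trifluoroacetyl group would hardly disturb that barrier because C1 was no terminus of the shift. The forecaster pictured C7 bonded to both termini in a bridged arrangement. It reasoned that the methyl group on C9 would slightly raise the energy of the starting quaternary centre. It expected the product to gain a more substituted double bond at C9-C1 that stayed conjugated with the trifluoroacetyl group. The forecaster concluded that the step should be close to thermoneutral. Both termini were ring carbons, so it judged them chemically similar and expected a central transition state. The forecaster expected both partial bonds to C7 to have the size seen in pericyclic bridging transition states, with C7-C6 marginally longer than C7-C9.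

Now the calculation. The level is ωB97M-V/def2-TZVP//B3LYP-D3(BJ)/def2-SVP in the gas phase and the energies are given in free energy (low modes after Grimme, 1 M), unless something else is named; a barrier is counted from the minimum at the reactant end of the path. The saddle point has a single imaginary frequency of 424i cm-1, and the path has a single stage.

How high is the climb? Starting from `C[C@]1(C=O)C=CC=C1C(=O)C(F)(F)F`, the calculation arrives at a barrier in free energy (low modes after Grimme, 1 M) above the minimum at the reactant end of the path at ωB97M-V/def2-TZVP//B3LYP-D3(BJ)/def2-SVP in the gas phase that comes to 13.9 kcal/mol. The blind forecast of 17.0 kcal/mol for the barrier in free energy (low modes after Grimme, 1 M) above the minimum at the reactant end of the path at ωB97M-V/def2-TZVP//B3LYP-D3(BJ)/def2-SVP in the gas phase came out 3.1 kcal/mol too high. Between `C[C@]1(C=O)C=CC=C1C(=O)C(F)(F)F` and `CC1=C(C(=O)C(F)(F)F)C=C[C@@H]1C=O` stands a reaction energy of -0.3 kcal/mol in free energy (low modes after Grimme, 1 M) between the minima at the two ends of the path at ωB97M-V/def2-TZVP//B3LYP-D3(BJ)/def2-SVP in the gas phase.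

Then the distances. The breaking bond runs from a C7-C9 distance of 1.55 Å at the reactant end of the path to a C7-C9 distance of 1.93 Å at the transition state. The forecast of 2.05 Å for C7-C9 came out 0.12 Å too long, which counts as a hit. The forming bond runs from a C7-C6 distance of 1.90 Å to a C7-C6 distance of 1.54 Å at the product end of the path. The blind forecast of 2.10 Å for C7-C6 at the transition state came out 0.20 Å too long. Side by side, C7-C6 at the transition state, 1.90 Å, and C7-C9, 1.93 Å, are about the same.

Distances alone leave the electrons out, so bond orders come next. By bond order is meant the Wiberg bond order in the IAO basis, by charge the IAO charge, at B3LYP-D3(BJ)/def2-SVP. The two bonds to the migrating carbon appear as C7-C6 with a bond order of 0.43 at the transition state and C7-C9 with a bond order of 0.39. The ring bonds drawn double on the right side stand as C9-C1 with a bond order of 1.23 and C2-C3 with a bond order of 1.49. The ring bonds drawn double on the left side stand as C6-C2 with a bond order of 1.28 and C3-C1 with a bond order of 1.33.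

How far has the shift come at the saddle point? C7-C6 has made 45% of its change in bond order, and C7-C9 has made 58% of its change in bond order. On average the two forming and breaking bonds stand at 52% of their change in bond order. The structure has a synchronicity of 0.87 at the transition state. In the motion across the saddle, of the stretching of the two forming and breaking bonds in the imaginary mode, C7-C6 makes up 53%, and of the stretching of the two forming and breaking bonds in the imaginary mode, C7-C9 makes up 47%.

The blind forecast that the transition state would be central holds: this is a central transition state.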